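Could you walk me through how this reaction runs: `C=[CH:3][N:7](C)C.[H]/[N:6]=[CH:4]/N>>C=[CH:3][NH:6][CH:4](N)[N:7](C)C`?

Gladly, and we start with what the drawing shows. In the molecule to the left of the plus sign, C3 is a vinyl carbon: a methylene end stands next to it through a double bond, and C3 carries N7, which bears two methyl groups. In the other molecule, C4 carries an amino group and one hydrogen, and it is joined to N6 by a double bond; N6 bears one hydrogen. Now read the structure behind the arrow. The methylene end, the two methyl groups and the amino group all stand where they stood. N7 sits on C4, N6 sits on C3, and the two molecules have become one, in which C4 carries three nitrogens. The dimethylamino group has thus moved from C3 to C4, and N6 has taken its place on C3.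

Put in terms of bonds, two bonds form, N7-C4 and C3-N6. One bond breaks, N7-C3. And C4-N6 drops to a single bond. At the transition state the reacting atoms form a ring of four atoms.

The drawing leaves open what you really want to know. Where along the path does the transition state lie? How high is it? And do the bonds change together or one after the other? We will take these up as we walk the path from the reactant end to the product end.

Two conventions come in here. By bond order is meant the Wiberg bond order in the IAO basis. From here on, energies are given in electronic energy at B3LYP-D3(BJ)/def2-SVP in the gas phase, unless something else is named, and a barrier is counted from the complex of the two partners.

The three bonds to watch are N7-C4, C3-N6 and N7-C3. At 1% of the stretch of the path in which the bonds change the electronic energy at B3LYP-D3(BJ)/def2-SVP in the gas phase is 20.5 kcal/mol above the complex of the two partners, with N7-C4 at 2.29 Å (bond order 0.07), C3-N6 at 2.60 Å (0.01), N7-C3 at 1.40 Å (1.07).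

Next comes the question of where the saddle point stands. The transition state comes at 45% of the stretch of the path in which the bonds change, and judged by how far the bond changes have come, the transition state is central.

How high does it stand? The calculation finds a barrier in electronic energy above the complex of the two partners at B3LYP-D3(BJ)/def2-SVP in the gas phase that comes to 65.5 kcal/mol. Right beside it stands a barrier in electronic energy above the complex of the two partners at ωB97M-V/def2-TZVP//B3LYP-D3(BJ)/def2-SVP in the gas phase that comes to 61.9 kcal/mol.

Now the sequence of the bonds, the question we saved for this spot. N7-C4 reaches half of its change at 31% of the stretch of the path in which the bonds change, C3-N6 reaches half of its change at 48% of that stretch, and N7-C3 reaches half of its change at 58% of that stretch. Along the path N7-C3 lags behind N7-C4.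

There is another place on the path worth a stop, on the product side of the transition state. The thing to look at there is the state of N7-C3, beside the two new bonds. At 76% of the stretch of the path in which the bonds change the electronic energy at B3LYP-D3(BJ)/def2-SVP in the gas phase is 36.1 kcal/mol above the complex of the two partners, with N7-C4 at 1.47 Å (bond order 0.92), C3-N6 at 1.49 Å (0.98), N7-C3 at 2.00 Å (0.20). At 76% of that stretch the path is not yet at its end: the energy there lies 36.9 kcal/mol above the minimum at the product end of the path. The calculation gives a reaction energy of -0.8 kcal/mol in electronic energy between the minima at the two ends of the path at B3LYP-D3(BJ)/def2-SVP in the gas phase.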